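The first reaction starts from `N[C:6](=O)[OH:12]` and `CO[CH:10]=[CH2:7]` and ends at `CO[CH:10]([OH:12])[CH2:7][C:6](N)=O`. The second reaction starts from `N=[C:11]=[CH:3][CH3:4]` and `[NH:5]=[CH2:9]` and ends at `[H]/N=[C:11]1/[CH:3]([CH2:9][NH2:5])[CH2:4]1`.

Take the starting structures of the first reaction in turn. One is carbamic acid: its carbon C6 bears an amino group, a carbonyl oxygen and the hydroxyl oxygen O12. The other is methyl vinyl ether: C10 bears a methoxy group and is joined by a double bond to the terminal methylene carbon C7. The hydrogens of the ether all sit on carbon, on the methyl group, on C10 and on C7, while those of the acid sit on nitrogen and on O12.

Now the bonds of this reaction. Two bonds form in this step and one breaks. C7-C6 forms and joins the terminal carbon of the ether to the carbon of the acid. C10-O12 forms as well. C6-O12 breaks. C10-C7 drops to a single bond. The oxygen O12 leaves C6, keeps its hydrogen and ends on C10.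

What stands at the end is an open chain. C10 bears the methoxy group and the hydroxyl group on the same carbon, which makes it a hemiacetal carbon. C7 is a methylene link, and C6 is the carbonyl carbon of a primary amide. At the transition state the reacting atoms C6, O12, C10 and C7 form a ring of four atoms.

The second reaction starts from a ketenimine. Its chain runs from the imine nitrogen, which bears one hydrogen, through a double bond to C11, through another double bond to C3, and on to the methyl carbon C4. H4 is one of the hydrogens on C4. The other starting structure is methanimine: the methylene carbon C9 is joined by a double bond to N5, and N5 bears one hydrogen.

Three bonds form here and one breaks. C4-C11 forms, C3-C9 forms and N5-H4 forms. C4-H4 breaks. C9-N5 drops to a single bond, and C3-C11 drops to a single bond. The hydrogen H4 leaves C4 and ends on N5.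

The product of the second reaction holds a ring of three carbons, C11, C3 and C4. C11 is still joined by a double bond to the imine nitrogen, which keeps its hydrogen, and that imine group now stands outside the ring. C3 bears a new side chain that runs through C9 to N5, and N5 is now an amino group. At the transition state the reacting atoms H4, C4, C11, C3, C9 and N5 form a ring of six atoms.

Some things are common to the two drawings. In each a carbon-carbon bond appears between atoms that were apart at the start, and in each a carbon-carbon double bond of a starting structure ends as a single bond. In each something moves from one atom to another: a hydroxyl oxygen in the one, a hydrogen in the other.

Much else sets them apart. The first reaction has oxygen and nitrogen on its carbonyl carbon and ends in an open chain; the second reaction has a cumulated chain of double bonds and ends in a ring. The second reaction also turns a carbon-nitrogen double bond into a single one, while in the first reaction the carbonyl group and the amino group stay on their carbon as drawn.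

Put side by side, one or more of the bonds that form or break in the second reaction end at a hydrogen atom, in the first reaction none does; both start from two molecules and end as one; the two are paired because their electronic barriers lie within 5.0 kcal/mol, their heavy atoms within three, they share no molecule and are not of one class.

The level is ωB97M-V/def2-TZVP on geometries from B3LYP-D3(BJ)/def2-SVP in the gas phase throughout; each barrier is counted from the separated molecules. Zero-point and thermal terms come from a frequency calculation at B3LYP-D3(BJ)/def2-SVP, at 298.15 K.

The barrier of the first reaction, kind by kind, in kcal/mol: 56.0 (electronic energy), 56.3 (with zero-point energy), 55.6 (enthalpy), 68.8 (free energy, harmonic, 1 atm), 67.3 (free energy, low modes after Grimme, 1 M).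

From electronic energy to free energy, the second reaction's barrier in kcal/mol reads 57.7 (electronic energy), 56.7 (zero-point energy added), 55.5 (enthalpy), 68.5 (free energy, harmonic, 1 atm), 66.6 (free energy, low modes after Grimme, 1 M).

From 1 atm to 1 M both free-energy barriers fall by 1.9 kcal/mol at 298.15 K (RT ln 24.46): in each reaction two molecules become one saddle point. What is left of the last step once the standard state is set aside, +0.4 in the first reaction and 0.0 kcal/mol in the second, is the low modes' treatment after Grimme.

In electronic energy the second reaction's barrier is the higher by 1.7 kcal/mol; in free energy (low modes after Grimme, 1 M) the two lie within 1.0 kcal/mol of each other: the gap has closed to within that mark.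

Zero-point energy gives +1.3, the step to enthalpy +0.5, the step to free energy +0.2 and the last step +0.4 kcal/mol to the first reaction's barrier less the second's: in sum +2.4 kcal/mol, from -1.7 kcal/mol in electronic energy to +0.7 kcal/mol in free energy (low modes after Grimme, 1 M); a plus raises the first reaction's barrier against the second's.

No other step moves the gap as far as zero-point energy does; that step leads in 57 of every 100 pairs of this kind (a hydrogen at the changing bonds in one reaction alone; both from two molecules to one) chosen as this one is, computed alike, in which one step leads at all.

With zero-point energy the second reaction's barrier changes by -1.0 and the first reaction's by +0.3 kcal/mol: the lower step is the second reaction's.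

In the second reaction the bond C4-H4, which breaks, sits at the methyl end of the ketenimine chain, at the opposite end from the imine nitrogen.

Before anything changes the first reaction has nine bonds to hydrogen as drawn, the second eight.

The first reaction has nine modes above 2,500 cm-1 in the two separate molecules and nine at the saddle point; the second has eight and seven; in both the first count equals the number of bonds to hydrogen atoms; the second reaction has one such mode fewer at its saddle point and one bond to hydrogen that breaks, C4-H4; the first reaction has none fewer and none that breaks.

Of the two zero-point steps the modes above 2,500 cm-1 give -0.3 in the first reaction and -4.2 kcal/mol in the second, the lower in the second reaction; all other modes together give +0.6 in the first and +3.2 kcal/mol in the second.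

In this pair, as in 67 of 100 of its kind, the lower zero-point step is that of the reaction with a hydrogen among the atoms whose bonds form or break; here every pair of the kind is counted, whichever step leads, and only the two zero-point steps are compared.

The modes above 2,500 cm-1 are the stretches of the bonds to hydrogen; in the second reaction the hydrogen whose bond breaks has no such stretch at the saddle point, and that stretch's zero-point energy comes off the barrier; the modes above 2,500 cm-1 put 3.9 kcal/mol between the two zero-point steps, and all other modes together close 2.6 kcal/mol of that gap again.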